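Two small molecules meet here, `CC[N+:8](=[CH2:6])[O-:3]` and `c1cc(C[C:4]#[CH:2])co1`. In the first, a nitrone, C6 carries two hydrogens and is double-bonded to N8; N8 bears the ethyl group and the formal positive charge, and O3, bonded to N8, bears the formal negative charge and no other group. In the second, a terminal alkyne, C2 carries one hydrogen, and C4 carries a methylene that leads to a furan ring. The nitrone offers two termini, C6 and O3, and the triple bond C4-C2 offers two carbons to receive them. Each alkyne carbon can meet either terminus, and two orientations result.

The path named substituted carbon at carbon is `CC[N+:8](=[CH2:6])[O-:3].c1cc(C[C:4]#[CH:2])co1>>CC[N:8]1[CH2:6][C:4](Cc2ccoc2)=[CH:2][O:3]1`. Here C6-C4 and O3-C2 form, and the product is `CCN1CC(Cc2ccoc2)=CO1`. The path named substituted carbon at oxygen is `CC[N+:8](=[CH2:6])[O-:3].c1cc(C[C:4]#[CH:2])co1>>CC[N:8]1[CH2:6][CH:2]=[C:4](Cc2ccoc2)[O:3]1`. Here C6-C2 and O3-C4 form, and the product is `CC[N:8]1[CH2:6][CH:2]=[C:4](Cc2ccoc2)[O:3]1`. Both products contain a five-membered ring holding C6, N8, O3 and the two former alkyne carbons. In each of them C6-N8 drops to a single bond and C4-C2 drops to a double bond. The two products differ in the neighbour of C4, the carbon with the furan-bearing methylene: it is bonded to C6 in the first and to O3 in the second.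

Which orientation has the lower barrier, and by how much? The forecaster reasoned that O3 would be the less encumbered terminus, with C6 carrying two hydrogens next to the ethyl-bearing nitrogen. It reasoned that placing C4 on O3 would keep the furan-bearing group away from C6. The forecaster argued that the alkyl group would polarize the triple bond and that C2 would be the more nucleophilic carbon. The forecaster thought that C6 would be the more electrophilic terminus and that O3 would close on C4. The forecaster expected that the substituted carbon at oxygen path would have the lower barrier. The forecaster assumed that the methylene would leave the furan acting as an ordinary alkyl-type substituent. The forecaster guessed a size for the gap between the two barriers.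

Unless the sentence names something else, read every energy as electronic energy at ωB97M-V/def2-TZVP on geometries from B3LYP-D3(BJ)/def2-SVP in the gas phase and every barrier as measured from the separated molecules. The blind forecast that the substituted carbon at oxygen path would have the lower barrier holds: the barrier in electronic energy above the separated molecules at ωB97M-V/def2-TZVP//B3LYP-D3(BJ)/def2-SVP in the gas phase on the substituted carbon at carbon path, 13.7 kcal/mol, is higher than that on the substituted carbon at oxygen path, 11.3 kcal/mol. On the size of the gap, the blind forecast of 2.5 kcal/mol for the gap by which the substituted carbon at oxygen path would lie below the other, both barriers taken in electronic energy above the separated molecules at ωB97M-V/def2-TZVP//B3LYP-D3(BJ)/def2-SVP in the gas phase, came out 0.1 kcal/mol too large, which counts as a hit.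

What do the saddle points behind these barriers look like? By bond order is meant the Wiberg bond order in the IAO basis, at B3LYP-D3(BJ)/def2-SVP. At both transition states the reacting atoms form a ring of five atoms. The calculation locates one saddle point with C6-C4 at 2.15 Å and O3-C2 at 2.11 Å at the transition state of the substituted carbon at carbon path. Along that path, C6-C4 has covered 36% of the way to its product bond order, and O3-C2 has covered 30% of the way to its product bond order. The other saddle point has C6-C2 at 2.15 Å and O3-C4 at 2.17 Å at the transition state of the substituted carbon at oxygen path. There, C6-C2 has covered 36% of the way to its product bond order, and O3-C4 has covered 27% of the way to its product bond order. The transition state is early in both paths.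

The substituted carbon at oxygen path is favoured over the substituted carbon at carbon path, of the paths computed. Set side by side, the barrier in electronic energy above the separated molecules at ωB97M-V/def2-TZVP//B3LYP-D3(BJ)/def2-SVP in the gas phase of the substituted carbon at carbon path lies 2.4 kcal/mol above that of the substituted carbon at oxygen path. In a second pair of barriers, the barrier in electronic energy above the separated molecules at B3LYP-D3(BJ)/def2-SVP in the gas phase on the substituted carbon at oxygen path, 5.8 kcal/mol, is lower than that on the substituted carbon at carbon path, 8.1 kcal/mol. For the two products, the reaction energy in electronic energy between the separate, relaxed molecules of the two sides at ωB97M-V/def2-TZVP//B3LYP-D3(BJ)/def2-SVP in the gas phase on the substituted carbon at oxygen path, -52.4 kcal/mol, is lower than that on the substituted carbon at carbon path, -50.2 kcal/mol.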